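Every bond stays in place through this step, and the start and end are drawn alike: `C1Cc2c(cn3c(c(C)nc3c2O[C@@]21CCc1ccccc12)C)C([N:3]1[CH2:5][CH2:2][CH2:4][CH2:6][CH2:1]1)=O`. Behind both geometries and energies stands a neural network potential, OrbMol v2. The part that moves is the saturated ring C5-C2-C4-C6-C1-N3, where N3 is the only ring atom with a substituent and C4 sits across from it. The motion is a piperidine ring leaving its chair. The substituent on N3 is a carbonyl group, and its carbon joins a fused aromatic ring system that carries methyl groups, an oxygen-containing ring and a spiro-linked indane. The drawing leaves us some questions. Which shape does the ring reach? Does N3 stay pyramidal or go planar on the way? Does the total pucker grow as the chair opens? How much energy does the step take? A chair lies at the start and a twist-boat at the end. The sum of the three bond angles at N3 goes from about 355° in the chair to 360° at the saddle point and to about 360° in the twist-boat. The total pucker of the ring goes from 0.56 Å in the chair to 0.59 Å at the transition state and to 0.74 Å in the twist-boat. The potential imitates ωB97M-V in def2-TZVPD. Now we turn to the energies. Barriers start from the starting form, in gas-phase electronic energy. The ring passes over a saddle point 7.5 kcal/mol above the start. One starting conformer stands behind the barrier. The step ends 3.8 kcal/mol above its start. From its end form, the ring faces a barrier of 3.7 kcal/mol for the way back. Other ways out of this chair, and the other chair, were not computed.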